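Read as drawn, the diene `Br[C:3]([CH:2]=[CH2:1])=[CH2:5]` carries a bromine atom on C3, one of its two inner carbons, while C1 and C5 are unsubstituted methylene ends and C2 bears only hydrogen. Its partner `O=C(C(F)(F)F)[CH:6]=[CH2:4]` is an alkene whose C6 is attached to a carbonyl group, and that carbonyl carbon in turn holds a trifluoromethyl group; C4 is a plain methylene end. The product `O=C(C(F)(F)F)[C@@H:6]1[CH2:5][C:3](Br)=[CH:2][CH2:1][CH2:4]1` is a cyclohexene in which the bromine still sits on C3 and the trifluoroacetyl group on C6.

Setting the two sides next to each other fixes the bookkeeping. C1-C4 forms and C5-C6 forms, so each diene terminus is joined to one alkene carbon. C2-C3 rises to a double bond. C1-C2 drops to a single bond, C3-C5 drops to a single bond, and C4-C6 drops to a single bond. In the product, C5 links the bromine-bearing C3 to the acyl-bearing C6, and this defines the regiochemistry treated in the present case. At the saddle point the reacting atoms form a ring of six atoms, the diene is s-cis, and the approach is endo.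

The saddle point and the minima on both sides were optimised at B3LYP-D3(BJ)/def2-SVP in the gas phase; every other level discussed below is a single-point evaluation on those structures. Two questions are then open. How high is the barrier at the geometry's own level? What does each further level make of the same stationary points?

A convention is needed for what comes next: unless something else is named, an energy here is an electronic energy at B3LYP-D3(BJ)/def2-SVP in the gas phase, and a barrier is counted from the separated molecules. The optimisation level yields a barrier in electronic energy above the separated molecules at B3LYP-D3(BJ)/def2-SVP in the gas phase that comes to 6.1 kcal/mol. The accompanying energy balance is a reaction energy in electronic energy between the separate, relaxed molecules of the two sides at B3LYP-D3(BJ)/def2-SVP in the gas phase that comes to -47.5 kcal/mol.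

The basis set is taken up next, with the functional kept. Here the single points give a barrier in electronic energy above the separated molecules at B3LYP-D3(BJ)/def2-TZVP//B3LYP-D3(BJ)/def2-SVP in the gas phase that comes to 10.5 kcal/mol. As to the difference, set against B3LYP-D3(BJ)/def2-SVP, B3LYP-D3(BJ)/def2-TZVP//B3LYP-D3(BJ)/def2-SVP raises the barrier, counted from the separated molecules, by 4.4 kcal/mol, both in electronic energy in the gas phase. For the products, this level has a reaction energy in electronic energy between the separate, relaxed molecules of the two sides at B3LYP-D3(BJ)/def2-TZVP//B3LYP-D3(BJ)/def2-SVP in the gas phase that comes to -39.4 kcal/mol.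

Two other functionals were applied with the original basis set. One of them returns a barrier in electronic energy above the separated molecules at PBE0-D3(BJ)/def2-SVP//B3LYP-D3(BJ)/def2-SVP in the gas phase that comes to 4.5 kcal/mol. In terms of the shift, set against B3LYP-D3(BJ)/def2-SVP, PBE0-D3(BJ)/def2-SVP//B3LYP-D3(BJ)/def2-SVP lowers the barrier, counted from the separated molecules, by 1.5 kcal/mol, both in electronic energy in the gas phase. It is paired with a reaction energy in electronic energy between the separate, relaxed molecules of the two sides at PBE0-D3(BJ)/def2-SVP//B3LYP-D3(BJ)/def2-SVP in the gas phase that comes to -58.0 kcal/mol.

The remaining level produces a reaction energy in electronic energy between the separate, relaxed molecules of the two sides at ωB97X-D/def2-SVP//B3LYP-D3(BJ)/def2-SVP in the gas phase that comes to -55.5 kcal/mol. For the activation step it assigns a barrier in electronic energy above the separated molecules at ωB97X-D/def2-SVP//B3LYP-D3(BJ)/def2-SVP in the gas phase that comes to 10.6 kcal/mol. Referred to the level of the geometry, set against B3LYP-D3(BJ)/def2-SVP, ωB97X-D/def2-SVP//B3LYP-D3(BJ)/def2-SVP raises the barrier, counted from the separated molecules, by 4.5 kcal/mol, both in electronic energy in the gas phase.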